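The forecaster could see the structures, the bonds that change, the level of theory and the medium. It could see no number of the calculation. I write the step down as drawn: `Clc1ccc([CH:1]=[N+:3]=[N-:4])cc1.COC(=O)C[C:8]#[CH:2]>>COC(=O)C[C:8]1=[CH:2][C@@H:1](c2ccc(Cl)cc2)[N:3]=[N:4]1`.

As drawn, from left to right, this step is a 1,3-dipolar cycloaddition of a diazo compound to an alkyne.

I fix the roles: partner A is `[N-:4]=[N+:3]=[CH:1]c1ccc(Cl)cc1`, which bears C1, N3 and N4, and partner B is `[CH:2]#[C:8]CC(=O)OC`, which bears C2 and C8. Now I read the drawing. Partner A has a chain of C1, N3 and N4. C1 carries one hydrogen and a para-chlorophenyl ring. Partner B has a triple bond between C2 and C8. C2 is the terminal carbon and keeps its hydrogen. C8 carries a methylene group, and that methylene carries the methyl ester. Two bonds form: C1-C2 and N4-C8. The drawn product closes a ring of five atoms: C1, C2, C8, N4 and N3.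

I start with what the forecaster thought about the barrier. The forecaster reasoned that the alkyne was only weakly activated. It thought the methylene group insulated the ester from the triple bond. The forecaster assumed that the aryl ring stabilised the dipole. It guessed a figure for the barrier from these two points.

Next come the forming bonds. The forecaster pictured the diazo carbon attacking the alkyne. It thought the largest coefficient of the highest occupied orbital lay on the carbon end. It reasoned that C2 was the more electrophilic end of the alkyne. It expected a carbon-led approach. N4-C8 should stay distinctly longer than C1-C2 at the transition state.

Then the look of the transition state. The forecaster reasoned that bond formation would be only partial and that the diazo unit would stay nearly linear. It expected an early transition state.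

Now I turn to the calculation and take its convention: the level is ωB97M-V/def2-TZVP//B3LYP-D3(BJ)/def2-SVP in the gas phase, the energies are given in electronic energy and a barrier is counted from the complex of the two partners, unless something else is named. The path runs in one stage.

How high is the climb? The calculation gives a barrier of 20.6 kcal/mol above the complex of the two partners, in electronic energy at ωB97M-V/def2-TZVP//B3LYP-D3(BJ)/def2-SVP in the gas phase. The blind forecast of 13.0 kcal/mol for the barrier in electronic energy above the complex of the two partners at ωB97M-V/def2-TZVP//B3LYP-D3(BJ)/def2-SVP in the gas phase turned out 7.6 kcal/mol too low.

The end of the path brings a reaction energy that comes to -49.0 kcal/mol between the minima at the two ends of the path, in electronic energy at ωB97M-V/def2-TZVP//B3LYP-D3(BJ)/def2-SVP in the gas phase.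

How long are the new bonds at the saddle point? I take the carbon-carbon bond now. The optimised structure has C1-C2 measuring 2.21 Å at the transition state. The forecast of 2.22 Å for C1-C2 turned out 0.01 Å too long, which counts as a hit.

I move to the bond between nitrogen and carbon. Here I find N4-C8 measuring 2.29 Å. On that distance, the forecast of 2.60 Å for N4-C8 turned out 0.31 Å too long.

The finished ring has C1-C2 measuring 1.49 Å at the product end of the path and N4-C8 measuring 1.44 Å.

I fix my terms before going on: by bond order is meant the Wiberg bond order in the IAO basis, by charge the IAO charge, at B3LYP-D3(BJ)/def2-SVP.

I look at the old bonds of each partner. The diazo unit shows C1-N3 with a bond order of 1.26 at the transition state and N4-N3 with a bond order of 2.27. The triple bond of partner B appears as C2-C8 with a bond order of 2.55.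

What do the frontier orbitals look like? Partner A has the HOMO of partner A at -5.7 eV at B3LYP-D3(BJ)/def2-SVP and the LUMO of partner A at -1.8 eV at B3LYP-D3(BJ)/def2-SVP. Partner B has the HOMO of partner B at -7.5 eV at B3LYP-D3(BJ)/def2-SVP and the LUMO of partner B at 0.1 eV at B3LYP-D3(BJ)/def2-SVP. The gap from the HOMO of partner A to the LUMO of partner B at B3LYP-D3(BJ)/def2-SVP, 5.8 eV, and the gap from the HOMO of partner B to the LUMO of partner A at B3LYP-D3(BJ)/def2-SVP, 5.6 eV, are about the same.

Does charge cross between the partners? Partner A has given up 0.08 e of charge at the transition state, and partner B has taken up 0.08 e of charge at the transition state.

I follow the atoms that meet. The diazo carbon moves from a charge of -0.22 e on C1 at the reactant end of the path to a charge of -0.12 e on C1 at the transition state. Its partner at the alkyne moves from a charge of -0.21 e on C2 at the reactant end of the path to a charge of -0.23 e on C2 at the transition state. The terminal nitrogen moves from a charge of -0.14 e on N4 at the reactant end of the path to a charge of -0.10 e on N4 at the transition state. The internal alkyne carbon moves from a charge of -0.03 e on C8 at the reactant end of the path to a charge of -0.05 e on C8 at the transition state.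

One question remains: how far have the two forming bonds come? The saddle point carries C1-C2 with a bond order of 0.32 and N4-C8 with a bond order of 0.26. C1-C2 has made 31% of its change in bond order, and N4-C8 has made 24% of its change in bond order. On average the two forming bonds stand at 28% of their change in bond order, and I note a synchronicity of 0.88 at the transition state. The blind forecast that the transition state would be early holds: the transition state is early.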